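Let us take today's case from the drawing up. Here is the starting molecule, `C=C(O)C(=O)NC`, and with labels on the atoms that you will need, `C[NH:1][C:2](=O)[C:5](O)=[CH2:7]`. Read it with me. N1 is an amide nitrogen: it holds a methyl group, the hydrogen H1 and the carbonyl carbon C2. C2 in turn is bonded to C5. C5 holds a hydroxyl group and is doubly bonded to the methylene carbon C7. Every atom sits in an open skeleton.

Our convention, and no finding, settles which of several like atoms carries a label into the next step; apart from that an atom keeps its label through the whole chain. From the first structure to the last, by the labels: C5-H1 and N1-C7 are there at the end and were not at the start; N1-H1 was there at the start and is not at the end; C2-C5 breaks and forms again on the way.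

That leaves you with questions. Which bonds change in which step? What molecules stand between the two ends? How far has each bond come at each saddle point, and how high does each barrier stand?

Some conventions come next, and then we begin. All energies here are electronic energies, without zero-point or thermal corrections, at B3LYP-D3/TZVP in the gas phase; a barrier counts from the side before its step, each molecule optimised on its own. Energies: the RGD1 data set's own, at B3LYP-D3/TZVP; bond orders and charges: ours, at B3LYP-D3(BJ)/def2-SVP on its geometries; the set tied each saddle point to its reaction by a trained classifier and reports no path followed from any of them at a DFT level. On the saddle points you need one convention besides: charges are IAO charges and bond orders are Wiberg bond orders in the IAO basis, at B3LYP-D3(BJ)/def2-SVP on the data set's geometries.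

Now the first step. In step 1 C5-H1 forms and N1-H1 and C2-C5 break. What does that give? Two molecules, `CN=C=O` and `C=CO`, or with labels `C[N:1]=[C:2]=O` and `O[CH:5]=[CH2:7]`. Read them against the reactant. In the reactant H1 sits on N1; in the products it sits on C5. In the reactant C2 and C5 are bonded; in the products they belong to two different molecules. N1-C2 rises to a double bond, as you see in the drawing of methyl isocyanate, where C2 is doubly bonded to N1 on one side and to oxygen on the other. The partner molecule has the hydroxyl group on C5 and the double bond to C7: it is ethenol.

Which atoms take part at the saddle point? N1, C2, C5 and H1, and they form a ring of four atoms. The optimised structure has C5-H1 at 1.32 Å and N1-H1 at 1.40 Å and C2-C5 at 1.88 Å at the saddle point of step 1. How far has each bond come there? In the calculation you find a bond order of 0.43 for C5-H1, a bond order of 0.33 for N1-H1 and a bond order of 0.46 for C2-C5. The nitrogen-carbon bond of the ring comes with a bond order of 1.50 for N1-C2. How high is the barrier? The calculation finds a barrier of 81.5 kcal/mol for step 1. The two products come out with a reaction energy of 19.9 kcal/mol for step 1, and the way back meets a reverse barrier of 61.6 kcal/mol for step 1.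

On to the second step, with these two molecules as its reactants. Methyl isocyanate brings N1 and C2, drawn with a double bond between them; ethenol brings C5 and C7, likewise drawn with a double bond. In step 2 C2-C5 and N1-C7 form. The product is one molecule, `CN1CC(O)C1=O`, with labels `C[N:1]1[C:2](=O)[CH:5](O)[CH2:7]1`. What has closed? A ring of four atoms: N1, C2, C5 and C7. C2 is bonded to C5, and N1 is bonded to C7. C5-C7 drops to a single bond, and N1-C2 drops to a single bond as well. C2 has its double bond to oxygen, N1 its methyl group, and C5 holds the hydroxyl group and the former H1.

At the saddle point these four atoms form a ring of four atoms too. The structure there shows C2-C5 at 1.75 Å and N1-C7 at 2.30 Å at the saddle point of step 2. Which of the two new bonds has the greater bond order? There you meet a bond order of 0.59 for C2-C5 beside a bond order of 0.27 for N1-C7. The other two bonds of the ring show a bond order of 1.25 for C5-C7 and a bond order of 1.48 for N1-C2. And the barrier? This step comes with a barrier of 43.0 kcal/mol for step 2. The ring compound comes with a reaction energy of -7.1 kcal/mol for step 2, and opening it the reverse way meets a reverse barrier of 50.1 kcal/mol for step 2.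

You have reached the last structure, and now the two steps can be laid end to end. The numbers do not say that a molecule would take this road: the data set holds each step as an entry of its own, and the joining is ours: one entry's product side is the next entry's reactant side, and its energies in the two entries agree within 0.05 kcal/mol. On the last structure: this chain ends 12.8 kcal/mol above the starting molecule. On the two barriers: step 1 has the largest barrier, 81.5 kcal/mol, which is also the largest rise to any later saddle point: judged by electronic energy, it is the slowest step of this chain. On the top of the chain: no point of this chain lies higher than the saddle point of step 1, 81.5 kcal/mol above the starting molecule. For the second step, laid out term by term: the products of step 1 lie 19.9 kcal/mol above the starting molecule; step 2's barrier is 43.0 kcal/mol; so its saddle point lies 62.9 kcal/mol above the starting molecule.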